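`C/[CH:8]=[CH:6]\[CH:3]=[CH2:5].CN(C)C(=O)[C:7]#[CH:4]`

Two bonds have to be made in this step, C5-C4 and C8-C7, and the drawing shows where they go: `C/[CH:8]=[CH:6]\[CH:3]=[CH2:5].CN(C)C(=O)[C:7]#[CH:4]>>CN(C)C(=O)[C:7]1=[CH:4][CH2:5][CH:3]=[CH:6][C@@H:8]1C`. The diene carries a methyl group on C8, and C5 is its methylene end. The alkyne carries the dimethylamide group on C7 and a hydrogen on C4. Reading along the new ring, C5-C3 drops to a single bond, C6-C8 drops to a single bond, and C3-C6 rises to a double bond. The triple bond C4-C7 ends as a double bond inside the ring, with the amide group still on C7. At the transition state the reacting atoms form a ring of six atoms. The step drawn here, read from left to right, is a Diels-Alder reaction with an alkyne as the dienophile. Turning an acyl group about its bond to the alkyne carbon can give more than one saddle point, and only one of them is given here, so its barrier is not shown to be the lowest; a check of eight reactions of amide, aldehyde, trifluoromethyl ketone and diester alkynes (b3lyp-d3bj with def2-svp, up to five starts each) found two to four, the two lowest about the same in height on six, close on two.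

When someone hands me "the barrier" for a step like this, I want to know which number I am holding. How high is the climb to this saddle point? How does that height move from one kind of energy to the next? And from which starting point is it counted?

What follows is electronic energy at ωB97M-V/def2-TZVP on geometries from B3LYP-D3(BJ)/def2-SVP in the gas phase, with each barrier counted from the separated molecules, wherever nothing else is named. On that footing the climb comes out as a 23.1 kcal/mol barrier at ωB97M-V/def2-TZVP//B3LYP-D3(BJ)/def2-SVP in the gas phase, in electronic energy, above the separated molecules.

Now go through the kinds of energy one at a time. Zero-point energy comes in next, and the saddle point stands at a 24.4 kcal/mol barrier at ωB97M-V/def2-TZVP//B3LYP-D3(BJ)/def2-SVP in the gas phase, in electronic energy with zero-point energy, above the separated molecules. The enthalpy figure is a 23.7 kcal/mol barrier at ωB97M-V/def2-TZVP//B3LYP-D3(BJ)/def2-SVP in the gas phase, in enthalpy, above the separated molecules. Free energy comes next, and the calculation has a 37.6 kcal/mol barrier at ωB97M-V/def2-TZVP//B3LYP-D3(BJ)/def2-SVP in the gas phase, in free energy (harmonic, 1 atm), above the separated molecules. The treatment of low modes after Grimme places each vibration's entropy between that of a harmonic oscillator and that of a free rotor, closer to the rotor the softer the vibration, while zero-point energy and enthalpy stay harmonic. With that treatment the figure is a 38.3 kcal/mol barrier at ωB97M-V/def2-TZVP//B3LYP-D3(BJ)/def2-SVP in the gas phase, in free energy (low modes after Grimme, 1 atm), above the separated molecules. The standard state is the remaining choice. The harmonic route then gives a 35.7 kcal/mol barrier at ωB97M-V/def2-TZVP//B3LYP-D3(BJ)/def2-SVP in the gas phase, in free energy (harmonic, 1 M), above the separated molecules. The Grimme route gives a 36.4 kcal/mol barrier at ωB97M-V/def2-TZVP//B3LYP-D3(BJ)/def2-SVP in the gas phase, in free energy (low modes after Grimme, 1 M), above the separated molecules.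

Every count so far began at the separated molecules. The other starting point is the complex that the two partners form. From there the saddle point sits at a 26.3 kcal/mol barrier at ωB97M-V/def2-TZVP//B3LYP-D3(BJ)/def2-SVP in the gas phase, in electronic energy, above the complex of the two partners. The matching free-energy figure is a 28.2 kcal/mol barrier at ωB97M-V/def2-TZVP//B3LYP-D3(BJ)/def2-SVP in the gas phase, in free energy (low modes after Grimme, 1 M), above the complex of the two partners. How far apart do the two zeros lie? Counted from the complex of the two partners the barrier in electronic energy at B3LYP-D3(BJ)/def2-SVP in the gas phase is 4.5 kcal/mol higher than counted from the separated molecules. The depth of the complex is no sharp number here: in a double-zeta basis close partners borrow each other's basis functions, and that lowers both the complex and the transition state by a few kcal/mol against the separated molecules.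

Where does the step lead? It ends at the ring `C[C@H]1C=CCC=C1C(=O)N(C)C`. The step has a -60.2 kcal/mol reaction energy at ωB97M-V/def2-TZVP//B3LYP-D3(BJ)/def2-SVP in the gas phase, in electronic energy, between the minima at the two ends of the path. The geometry method shows a -59.7 kcal/mol reaction energy at B3LYP-D3(BJ)/def2-SVP in the gas phase, in electronic energy, between the minima at the two ends of the path.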